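Which groups sit on or next to the reacting atoms in `C=CC[C@@H]1C[C@@H:9]2[C:2](C(=O)OC)=[CH:7][C@H:4]1[C:6](=O)[O:5]2>>C=CC[C@@H]1C[CH:9]=[C:2](C(=O)OC)[CH:7]=[CH:4]1.O=[C:6]=[O:5]`?

As drawn, from left to right, this step is a retro-Diels-Alder loss of carbon dioxide from the bicyclic adduct of a 2-pyrone and an alkene.

In the reactant `C=CC[C@@H]1C[C@@H:9]2[C:2](C(=O)OC)=[CH:7][C@H:4]1[C:6](=O)[O:5]2`, C9 and C4 are the two bridgehead carbons, and each bears one hydrogen. Three bridges of two atoms join them. The first is C2 and C7, linked by a double bond. C2 stands next to C9 and carries the methyl ester group, and C7 stands next to C4 and carries one hydrogen. The second bridge is the lactone unit: C6 is bonded to C4 and bears a doubly bonded oxygen, and O5 links C6 to C9. The third bridge is saturated, with a methylene group next to C9 and, next to C4, a ring carbon that carries the allyl group.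

Which bonds break? There are two, C4-C6 and C9-O5, and they are the two links of the lactone bridge to the bridgeheads. That bridge departs as carbon dioxide, `O=[C:6]=[O:5]`, in which O5-C6 rises to a double bond.

What is new in the ring that stays behind? In `C=CC[C@@H]1C[CH:9]=[C:2](C(=O)OC)[CH:7]=[CH:4]1`, the six-membered carbocycle holds a conjugated diene. C2-C9 rises to a double bond, C4-C7 rises to a double bond, and C7-C2 drops to a single bond. C9 and C4 are now alkene carbons, each bearing one hydrogen, and the ester group stands on the diene at C2.

Electronic energies in the gas phase, barriers from the reactant at its lowest located minimum; both levels on geometries from B3LYP-D3(BJ)/def2-SVP.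

Between B3LYP-D3(BJ)/def2-SVP and B3LYP-D3(BJ)/def2-TZVP this step's barrier moves by -2.4 kcal/mol: from 31.7 kcal/mol to 29.3 kcal/mol.

Over 244 steps of the class, computed alike, that change has a median of -2.4 kcal/mol; its middle eight tenths run from -3.0 kcal/mol to -1.9 kcal/mol: this step lies inside that span.

The barrier at B3LYP-D3(BJ)/def2-TZVP of a next step computed alike is estimated by its barrier at B3LYP-D3(BJ)/def2-SVP with the class's median added, give or take 0.6 kcal/mol: the sum lay that near in eight of ten or more of the steps counted.

Left as it stands, this step's 31.7 kcal/mol at B3LYP-D3(BJ)/def2-SVP lies 2.4 kcal/mol from its barrier at B3LYP-D3(BJ)/def2-TZVP; once the median is added the distance is 0.0 kcal/mol (the sum: 29.3 kcal/mol): within the allowance.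

This step belongs to the 244 steps counted. With the geometries unchanged, a better level, ωB97M-V/def2-TZVP, gives this step a barrier of 38.4 kcal/mol.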